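How does this open chain turn into two fused rings, and how high is the barrier on the way?

Let us start from the drawing, because a good deal can be read from it before any calculation: `CC(=O)O[C:6](/[CH:9]=[CH:4]/CCC[CH:5]=[CH2:8])=[CH2:1]>>CC(=O)O[C:6]1=[CH:9][C@H:4]2CCC[C@@H:5]2[CH2:8][CH2:1]1`. C6 carries the oxygen of the ester group, and it is double-bonded to C1, a methylene end. C6 is also joined to C9, which bears a single hydrogen and is double-bonded to C4. C4 carries a chain of three methylene groups, and that chain ends at C5. C5 is double-bonded to C8, the second methylene end. Neither C5 nor C8 bears any further substituent.

Now compare the two sides. Two bonds must form: C4-C5 is a new bond, and C1-C8 is a new bond. C6-C1, C4-C9 and C5-C8 each drop to a single bond, while C9-C6 rises to a double bond. The ester group stays where it is. The product as drawn has a five-membered ring fused to a six-membered ring.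

The step drawn here, read from left to right, is an intramolecular Diels-Alder reaction.

Before any numbers, consider what a forecaster made of these structures. The forecaster reasoned that C5 and C8 offered no activating group, so the barrier should get little electronic help. It thought the oxygen on C6 would speed the reaction modestly. The forecaster inferred the height of the barrier from those two points. The forecaster reasoned that the short chain would force C4 and C5 into the closer contact, so C4-C5 should change before C1-C8. The transition state should sit roughly midway along the path. The forecaster concluded that the path would run in one stage.

Now let us walk along the path from the reactant end. We need a convention for the numbers: the level is B3LYP-D3(BJ)/def2-SVP in the gas phase and the energies are given in electronic energy, unless something else is named; a barrier is counted from the minimum at the reactant end of the path. For the bonds, bond orders are Wiberg bond orders in the IAO basis.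

Watch C4-C5 and C1-C8 here: 2% into the stretch of the path in which the bonds change, the electronic energy at B3LYP-D3(BJ)/def2-SVP in the gas phase stands at 9.4 kcal/mol above the minimum at the reactant end of the path; C4-C5 is 2.62 Å long (bond order 0.06), C1-C8 is 2.73 Å long (0.06).

Where does the transition state lie? The transition state lies at 45% of the stretch of the path in which the bonds change. The blind forecast that the transition state would be central does not hold: judged by how far the bond changes have come, the transition state is early.

How high is that point? The transition state carries a 19.8 kcal/mol barrier in electronic energy above the minimum at the reactant end of the path at B3LYP-D3(BJ)/def2-SVP in the gas phase. Beside it stands a 24.3 kcal/mol barrier in electronic energy above the minimum at the reactant end of the path at ωB97M-V/def2-TZVP//B3LYP-D3(BJ)/def2-SVP in the gas phase. On the height, the blind forecast of 25.0 kcal/mol for the barrier in electronic energy above the minimum at the reactant end of the path at B3LYP-D3(BJ)/def2-SVP in the gas phase came out 5.2 kcal/mol too high.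

And do C4-C5 and C1-C8 change together or one after the other? At the transition state, C1-C8 and C4-C5 are about equally far along. Along the path, C4-C5 reaches half of its change at 55% of the stretch of the path in which the bonds change, and C1-C8 reaches half of its change at 52% of that stretch. The blind forecast that C4-C5 would change before C1-C8 along the path stays open: the calculation does not settle it.

The forecast that the path would run in one stage holds: the path has a single stage.

Look at C4-C5 and C1-C8 once more: 98% into the stretch of the path in which the bonds change, the electronic energy at B3LYP-D3(BJ)/def2-SVP in the gas phase stands at 20.1 kcal/mol below the minimum at the reactant end of the path; C4-C5 is 1.66 Å long (bond order 0.91), C1-C8 is 1.66 Å long (0.95).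

At 98% of that stretch the path is not yet at its end: the energy there lies 15.7 kcal/mol above the minimum at the product end of the path.

The calculation gives a reaction energy in electronic energy between the minima at the two ends of the path at B3LYP-D3(BJ)/def2-SVP in the gas phase that comes to -35.8 kcal/mol.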